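`CS[C:8]1=[CH:7][C@H:10]2[CH:1]=[CH:6][C@:11]1(C)[C:2](=O)[O:3]2>>CS[c:8]1[c:11](C)[cH:6][cH:1][cH:10][cH:7]1.O=[C:2]=[O:3]`

`CS[C:8]1=[CH:7][C@@H:10]2[O:3][C:2](=O)[C@@:11]1(Cl)[CH:6]=[CH:1]2>>O=[C:2]=[O:3].CS[c:8]1[c:11](Cl)[cH:6][cH:1][cH:10][cH:7]1`

One class holds both reactions shown: taken from left to right as drawn, either one is a retro-Diels-Alder loss of carbon dioxide from the bicyclic adduct of a 2-pyrone and an alkyne.

In both reactions the bicyclic skeleton is the same, with a methylsulfanyl group on C8 and the bridgeheads C10 and C11 joined by three bridges: C7 and C8, C1 and C6, and the lactone unit of C2 and O3. The left-hand side of the methyl member and of the chloro member is this one bicyclic lactone; the right-hand side of each is two molecules, a substituted benzene ring bearing the methylsulfanyl group, and carbon dioxide. Two bonds are gone: C11-C2 and C10-O3. O3-C2 rises to a double bond, and C2 and O3 are part of the carbon dioxide. No pair of atoms is bonded on the right-hand side that was unbonded on the left. The six carbons C11, C6, C1, C10, C7 and C8 make up the benzene ring: C11-C6, C11-C8, C1-C10 and C10-C7, single on the left-hand side, gain double-bond character, and C6-C1 and C8-C7, double on the left-hand side, become ring bonds of the benzene. The one group that is changed stands on C11: a methyl group in the methyl member, a chlorine atom in the chloro member. On the left-hand side it sits directly on an atom whose bonds change, the bridgehead at which C11-C2 breaks. On the right-hand side it sits on C11 as a ring carbon next to C8.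

Right-hand side less left-hand side, taken between the separate, relaxed molecules of the two sides: that is either member's reaction energy; the level B3LYP-D3(BJ)/def2-SVP and electronic energy are common to the four reaction energies; reactants and products keep their gas-phase structures, and the solvent model is applied to these in a single-point calculation; a difference of 1.0 kcal/mol or less is too close to call; above that, the lower reaction energy is the more negative or less positive one.

The methyl member has a reaction energy of -45.5 kcal/mol in the gas phase, the chloro member one of -49.8 kcal/mol: a difference of 4.3 kcal/mol, and the chloro member lies lower.

Taken in a conductor-like polarizable continuum model of acetonitrile, the reaction energy is -42.7 kcal/mol in the methyl member's case and -46.8 kcal/mol in the chloro member's: a difference of 4.1 kcal/mol, and the chloro member lies lower.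

The difference, the chloro member's reaction energy less the methyl member's, is what a formal exchange would cost or give: the chloro member's reaction forwards together with the methyl member's backwards.

Between the gas phase and the conductor-like model of acetonitrile the shifts in reaction energy are +2.8 kcal/mol for the methyl member, +3.0 kcal/mol for the chloro member: the difference goes from -4.3 kcal/mol to -4.1 kcal/mol, a change of 0.2 kcal/mol.

The count for this class covers 326 pairs built from 245 reactions: signs aside, the median is 3.1 kcal/mol for a reaction energy's shift and 0.3 kcal/mol for a difference's change, and 0.5 kcal/mol bounds the change in eight pairs out of ten; a lower member is named in the gas phase in 247 pairs; in the conductor-like model of acetonitrile that member stays lower in 234, gives way in none, and the call is too close in 13; this pair is part of that count.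

If the pair is a new one of this class, estimate the difference in the conductor-like model of acetonitrile by the one in the gas phase; eight times out of ten the two lie within 0.5 kcal/mol; in 234 of the 247 ranked pairs the lower member stays the same; the 0.3 kcal/mol of a difference compares with 3.1 kcal/mol for a reaction energy on its own: at least double; whether the continuum model is right in itself, these counts do not say.

For this pair the rule is off by 0.2 kcal/mol, a miss within the 0.5 kcal/mol that covers eight pairs in ten; and the chloro member keeps the lower reaction energy from the gas phase to the conductor-like model of acetonitrile.

How often such an estimate holds was counted on some computed cases of the class; for further cases it may hold less often.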